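What stands on the reacting atoms of `C/[C:4](=[CH:5]/O)[C:2](O)(O)[CH:7]=O`? C2 carries two hydroxyl groups and the aldehyde carbon C7, and it is joined to C4. C4 bears a methyl group and is doubly bonded to C5, which holds a hydroxyl group and a hydrogen. In the product `C[C:4]([CH:5](O)[CH:7]=O)=[C:2](O)O` the aldehyde group sits on C5. So C2-C7 breaks and C5-C7 forms, while C5-C4 drops to a single bond and C2-C4 rises to a double bond. The aldehyde group has moved from one end of the three-carbon unit to the other. At the saddle point the reacting atoms C2, C4, C5 and C7 make up a ring of four atoms.

Before any height is quoted, a sceptic asks what is being counted, and from where. Here barriers are counted from the minimum at the reactant end of the path; unless something else is named they are given in electronic energy, in the gas phase, at B3LYP-D3(BJ)/def2-SVP. That level is also the one at which the saddle point and the minima on both sides were optimised; each other level is a single point on those structures.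

How high is the climb, then? The optimisation level yields a barrier in electronic energy above the minimum at the reactant end of the path at B3LYP-D3(BJ)/def2-SVP in the gas phase that comes to 54.9 kcal/mol. Where does the product end lie? The same treatment returns a 5.9 kcal/mol reaction energy in electronic energy between the minima at the two ends of the path at B3LYP-D3(BJ)/def2-SVP in the gas phase.

What part of the barrier belongs to the dispersion term? Leaving the term out leaves a barrier in electronic energy above the minimum at the reactant end of the path at B3LYP/def2-SVP//B3LYP-D3(BJ)/def2-SVP in the gas phase that comes to 55.0 kcal/mol. Put as a shift, at B3LYP-D3(BJ)/def2-SVP, in electronic energy, the D3(BJ) dispersion term moves the barrier, counted from the minimum at the reactant end of the path, by 0.1 kcal/mol, which counts as about the same.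

What does the next level say of the same saddle point? The single points come out with a barrier in electronic energy above the minimum at the reactant end of the path at M06-2X/def2-TZVP//B3LYP-D3(BJ)/def2-SVP in the gas phase that comes to 53.1 kcal/mol. Against the starting value, in electronic energy in the gas phase, the change from B3LYP-D3(BJ)/def2-SVP to M06-2X/def2-TZVP//B3LYP-D3(BJ)/def2-SVP lowers the barrier, counted from the minimum at the reactant end of the path, by 1.8 kcal/mol. For the two ends of the path this level has a 4.2 kcal/mol reaction energy in electronic energy between the minima at the two ends of the path at M06-2X/def2-TZVP//B3LYP-D3(BJ)/def2-SVP in the gas phase.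

One level remains to be asked. It delivers a barrier in electronic energy above the minimum at the reactant end of the path at ωB97M-V/def2-TZVP//B3LYP-D3(BJ)/def2-SVP in the gas phase that comes to 55.0 kcal/mol, and beside it stands a 5.0 kcal/mol reaction energy in electronic energy between the minima at the two ends of the path at ωB97M-V/def2-TZVP//B3LYP-D3(BJ)/def2-SVP in the gas phase. As for the shift, in electronic energy in the gas phase, the change from B3LYP-D3(BJ)/def2-SVP to ωB97M-V/def2-TZVP//B3LYP-D3(BJ)/def2-SVP moves the barrier, counted from the minimum at the reactant end of the path, by 0.2 kcal/mol, which counts as about the same.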